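Every bond stays the same on both sides of the step, and one drawing serves for both ends. `C1C[C@H]2CC[C@@H]1c1[c:1]([NH:3][C:2]([CH2:6]CC)=[O:4])c3ccccc3nc12` The cage, the fused benzene ring and the propyl chain all stay in the molecule untouched. C2 keeps O4 and carries the chain through C6. N3 keeps H3 and the ring carbon C1. I read the moving part off at once: it is C2-N3, the bond between the carbonyl carbon and that nitrogen. The step is a rotation about the bond from carbon to nitrogen of an N-aryl amide. The side of O4 is held by C1 in the starting form and by H3 in the final form. A neural network potential named OrbMol v2 yielded the energies and coordinates. I hold those results back for a moment and begin with the forecast.

The forecaster had the structures, the kind of step and a remark on the starting form, and no number. C2-N3 was taken for the partial double bond of a secondary amide, and the barrier was judged to pay mainly for lost donation from the nitrogen lone pair into the carbonyl. C1 sat between a bridgehead of the cage and a peri hydrogen of the fused benzene ring, so the forecaster stood the ring nearly perpendicular to the amide plane in both minima, which left the lone pair committed to the carbonyl and the barrier near that of an ordinary secondary amide. The electron-poor ring was thought to trim that barrier a little by weakening the nitrogen as a donor, some strain was thought to ease on twisting, and the gas phase offered a polar saddle point no help from its surroundings. The end form was placed higher, with the chain meeting the ring and the oxygen-side contacts lost, though the flat face of the ring and a chain free to bend away were taken to soften that penalty. At the transition state the forecaster pictured the nitrogen pyramidalising with resonance gone and C2-N3 stretching.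

Now the calculation. Barriers start from the starting form, as gas-phase electronic energy, save where noted. I find a climb of 15.5 kcal/mol in electronic energy to the saddle point. One initial conformer lies behind the barrier. For the barrier in electronic energy the forecast came to 17.5 kcal/mol, 2.0 kcal/mol too high. Only one of the two paths over the top was calculated. I add a barrier of 16.1 kcal/mol in free energy (298 K, one atmosphere, low modes after Grimme), and I set beside it 14.4 kcal/mol in electronic energy for the reverse step.

Then I compare the ends. The second minimum sits 1.1 kcal/mol above the first in electronic energy. The free energy of the step at 298 K comes to 1.1 kcal/mol. The guess for end minus start in electronic energy, 3.0 kcal/mol, ended up 1.9 kcal/mol too high.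

I want the geometry now. C2-N3 moves from 1.38 Å in the starting form to 1.47 Å at the top of the barrier and to 1.37 Å in the final form. For the axis at the transition state the forecast was 1.44 Å, 0.03 Å too short. I go through the remaining atoms one by one. In the starting form the angle sum at N3 is 358°, at the top of the barrier about 325°, in the final form 360°. In the starting form C2-O4 is 1.21 Å, at the top of the barrier 1.20 Å, in the final form 1.22 Å. C2-C6 goes from 1.52 Å in the starting form to 1.50 Å at the top of the barrier and to 1.51 Å in the final form.

Then I trace the turn itself. The torsion O4-C2-N3-H3 runs from about -170° through 60° at the top of the barrier to about 0°. The dihedral angle O4-C2-N3-C1 runs from about -5° in the starting form to -58° at the top of the barrier and to about 175° in the final form. At the top of the barrier both groups on N3 lean toward O4, one on each face of the carbonyl plane. I keep the whole molecule in view. A turn about C6-C2 comes with the motion. N3-C1 turns as well on the way. A last note on the source. OrbMol v2 imitates ωB97M-V in def2-TZVPD.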